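`CC[N:4]=[N+:7]=[N-:5].FC(F)(F)OC[C:9]#[CH:6]>>CC[n:4]1[n:7][n:5][c:9](COC(F)(F)F)[cH:6]1`

`CC[N:4]=[N+:7]=[N-:5].c1coc(C[C:9]#[CH:6])n1>>CC[n:4]1[n:7][n:5][c:9](Cc2ncco2)[cH:6]1`

Read from left to right, both reactions drawn here are of one class: each is a 1,3-dipolar cycloaddition of an azide to an alkyne.

Same in both: ethyl azide, with its ethyl group on N4, then N7 in the middle of the chain and N5 at its end. Same too is the alkyne core: C6 is the end carbon and carries a hydrogen, and C9 is the inner carbon, triple-bonded to C6 and carrying a methylene carbon. In the trifluoromethoxy member and the oxazol-2-yl member alike, two bonds form, N4-C6 and N5-C9, and no bond is drawn as breaking. N4-N7, N7-N5 and C6-C9 stay in place as ring bonds of the product.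

The one change sits on that methylene carbon. In the trifluoromethoxy member it bears an oxygen, and that oxygen bears a carbon with three fluorines. In the oxazol-2-yl member it bears an oxazole ring, attached through the ring carbon between the ring oxygen and the ring nitrogen. C9 gains a bond, the methylene next to it gains none, and the varied group is attached to that methylene. Each product is a triazole, with the five ring atoms N4, N7, N5, C9 and C6, ethyl on N4, hydrogen on C6, and on C9 the methylene with the member's group.

Every barrier below is an electronic energy at B3LYP-D3(BJ)/def2-SVP; both media are asked on one set of geometries, optimised in the gas phase; a gap is called only where it is larger than 1.0 kcal/mol; for either member a barrier is the height above the separated molecules.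

The trifluoromethoxy member comes to a barrier of 11.1 kcal/mol in the gas phase, the oxazol-2-yl member to one of 13.4 kcal/mol, a gap of 2.3 kcal/mol with the trifluoromethoxy member as the lower.

In a conductor-like polarizable continuum model of toluene one finds a barrier of 12.3 kcal/mol for the trifluoromethoxy member and of 14.5 kcal/mol for the oxazol-2-yl member; between the two lies a gap of 2.2 kcal/mol, the trifluoromethoxy member being the lower.

The trifluoromethoxy member's barrier moves by +1.2 kcal/mol from the gas phase to the conductor-like model of toluene, the oxazol-2-yl member's by +1.1 kcal/mol; the gap between the two, counted as the oxazol-2-yl member's barrier less the trifluoromethoxy member's, changes from +2.3 kcal/mol to +2.2 kcal/mol, by 0.1 kcal/mol.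

Over 420 counted pairs, made of 327 reactions of this class, the median size of a barrier's move is 1.2 kcal/mol, that of a gap's move 0.2 kcal/mol; 0.5 kcal/mol or less holds for eight of ten gaps; where the gap is called in the gas phase, in 226 pairs, the order holds in the conductor-like model of toluene in 201, turns in none and is too close to call in 25; this pair is among those counted.

Turning to a further pair of the class, the gap in the conductor-like model of toluene is estimated as the gap in the gas phase, plus or minus 0.5 kcal/mol in eight cases of ten; a barrier by itself moves by 1.2 kcal/mol in the median, at least twice as far as a gap (0.2 kcal/mol); the 0.5 kcal/mol comes from the spread of the gaps' moves and holds nothing of the error of the continuum model.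

This pair's gap moves by 0.1 kcal/mol, within the 0.5 kcal/mol that eight of ten keep; the trifluoromethoxy member has the lower barrier in the gas phase and in the conductor-like model of toluene alike: the order holds.

How often such an estimate holds was counted on some computed cases of the class; for further cases it may hold less often.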